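The forecaster's first thought on seeing `COc1ccc([CH:2]=[N+:4]=[N-:8])cc1.C/[CH:6]=[CH:1]\C=O>>COc1ccc([C@H:2]2[N:4]=[N:8][C@@H:1](C=O)[C@H:6]2C)cc1` would be of C2 and N8 as the two ends of a dipole. As drawn, from left to right, this step is a 1,3-dipolar cycloaddition of a diazo compound to an alkene. Partner A is `COc1ccc([CH:2]=[N+:4]=[N-:8])cc1`, which bears C2, N4 and N8, and partner B is `C/[CH:6]=[CH:1]\C=O`, which bears C1 and C6. Two bonds form, C2-C6 and N8-C1, and the product as drawn is a ring of five atoms that holds a nitrogen-nitrogen double bond. In the drawn structures C2-N4 and C6-C1 each drop to a single bond. The para-methoxyphenyl group stands on C2, the aldehyde group on C1 and the methyl group on C6.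

The forecaster reasoned that C2 would carry the negative charge of the dipole and that the para-methoxyphenyl group would make it more nucleophilic. The forecaster argued that the aldehyde group should draw electron density from C1 and leave C6 as the electrophilic site. It judged the donor-acceptor match of C2 with C6 to be strong. The forecaster expected that match to bring C2-C6 well along at the transition state, and N8-C1 should remain noticeably longer. The forecaster reasoned that the methyl group on C6 would slightly reduce the electrophilicity of that carbon and raise the barrier. It reasoned that the methoxyphenyl group on C2 would lower the barrier by raising the donor orbital of the dipole. It reasoned that the barrier should be the balance of these two effects. The forecaster concluded that both forming bonds would still be long at the transition state and that the diazo unit would be only partly bent, which should place the transition state early on the path.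

The calculation can now speak, and geometry comes before energy. At the transition state the reacting atoms form a ring of five atoms, and the shape is s-cis, with the oxygen of the non-reacting carbonyl group on C1 on the same side of its bond to C1 as the double bond C6-C1. The path has a single stage. The optimised structure has C2-C6 at 2.14 Å at the transition state, and the forecast of 2.25 Å for C2-C6 proved 0.11 Å too long, which counts as a hit. Against this stands C2-C6 at 1.56 Å at the product end of the path. The second forming bond appears with N8-C1 at 2.39 Å at the transition state; the forecast of 2.60 Å for N8-C1 proved 0.21 Å too long. Beside that stands N8-C1 at 1.49 Å at the product end of the path.

Lengths alone leave open how much bonding is present, and for that a further measure is needed. Bond orders are Wiberg bond orders in the IAO basis and charges are IAO charges, at B3LYP-D3(BJ)/def2-SVP. The forming bonds carry a bond order of 0.42 for C2-C6 at the transition state and a bond order of 0.23 for N8-C1. The bonds of the starting framework stand at a bond order of 1.19 for C2-N4, a bond order of 1.43 for C6-C1 and a bond order of 2.33 for N4-N8. C2-C6 has made 44% of its change in bond order, and N8-C1 has made 23% of its change in bond order. At the transition state, C2-C6 is further along than N8-C1. On average the two forming bonds stand at 33% of their change in bond order at the transition state, and the pair comes with a synchronicity of 0.69 at the transition state. The blind forecast that the transition state would be early holds: this is an early transition state.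

How much charge has passed between the two molecules at this point? Partner A has given up 0.19 e of charge at the transition state, and partner B has taken up 0.19 e of charge at the transition state. Among the frontier orbitals of the separate molecules, the gap from the HOMO of partner B to the LUMO of partner A at B3LYP-D3(BJ)/def2-SVP, 5.4 eV, is larger than the gap from the HOMO of partner A to the LUMO of partner B at B3LYP-D3(BJ)/def2-SVP, 3.3 eV.

The remaining questions concern energy. The level is ωB97M-V/def2-TZVP//B3LYP-D3(BJ)/def2-SVP in the gas phase, the energies are given in electronic energy and a barrier is counted from the separated molecules, unless something else is named. Over the whole step the calculation gives a reaction energy of -33.6 kcal/mol at ωB97M-V/def2-TZVP//B3LYP-D3(BJ)/def2-SVP in the gas phase, in electronic energy, between the separate, relaxed molecules of the two sides. Bending the two molecules into shape comes at a price, and the electronic distortion energy of partner B at B3LYP-D3(BJ)/def2-SVP in the gas phase, 11.0 kcal/mol, is smaller than that of partner A, 18.3 kcal/mol. Against that price stands an electronic interaction energy of -23.8 kcal/mol between the two distorted partners at the transition state at B3LYP-D3(BJ)/def2-SVP in the gas phase. A preliminary figure for the climb is a 5.6 kcal/mol barrier at B3LYP-D3(BJ)/def2-SVP in the gas phase, in electronic energy, above the separated molecules. The climb itself comes out as a 9.2 kcal/mol barrier at ωB97M-V/def2-TZVP//B3LYP-D3(BJ)/def2-SVP in the gas phase, in electronic energy, above the separated molecules. The blind forecast of 13.0 kcal/mol for the barrier in electronic energy above the separated molecules at ωB97M-V/def2-TZVP//B3LYP-D3(BJ)/def2-SVP in the gas phase proved 3.8 kcal/mol too high.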